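The first thought on seeing `C[C:6](C)=[CH:8][C:9](C)(O)[O:2]O>>C[C:6](C)([O:2]O)/[CH:8]=[C:9](/C)O` is of a hydroperoxy group on the move. What does the drawing settle? C9 carries a methyl group, a hydroxyl group and the hydroperoxy group, and C6 carries two methyl groups and a double bond to C8. The bond C6-O2 forms and C9-O2 breaks, while C6-C8 drops to a single bond and C9-C8 rises to a double bond. The drawing settles nothing about how costly that exchange is, or what the structure looks like halfway.

What could make such a step plausible at all? The forecaster reasoned that the hydroxyl group on C9 was the answer. Its oxygen should push a lone pair in as the C9-O2 bond stretches. That push should give C9 cationic character, and the double bond should pass the positive charge on to the tertiary carbon C6. The forecaster pictured the departing oxygen sliding along a short allyl cation and closing onto C6.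

How high should that passage be? The forecaster judged a shift of oxygen across three carbons to be electronically awkward. It expected a barrier above that of a simple pericyclic rearrangement of comparable size. It also expected that barrier to stay below a true heterolysis.

Where should the saddle point lie? The forecaster judged the overall change to be close to thermoneutral and concluded that the transition state should sit near the middle of the path. And the two distances to the migrating oxygen? Positive charge should concentrate more at C9 than at C6. The oxygen should therefore stay somewhat closer to C9 than to C6, with both distances beyond a normal single bond.

Is there a single saddle point linking the two ends? The calculation locates it with a single imaginary frequency of 193i cm-1, and the path runs in one stage. The reacting atoms C6, C8, C9 and O2 form a ring of four atoms at the transition state. How is the motion of the mode shared out? C6-O2 makes up 52% of the stretching of the two forming and breaking bonds in the imaginary mode, and C9-O2 makes up 48% of the stretching of the two forming and breaking bonds in the imaginary mode.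

Before any height can be weighed, its reference has to be fixed: barriers are counted from the minimum at the reactant end of the path; unless something else is named they are given in electronic energy, in the gas phase, at B3LYP-D3(BJ)/def2-SVP. How high is the passage, then? The computed climb comes to a barrier of 47.7 kcal/mol in electronic energy above the minimum at the reactant end of the path at B3LYP-D3(BJ)/def2-SVP in the gas phase. The blind forecast of 32.0 kcal/mol for the barrier in electronic energy above the minimum at the reactant end of the path at B3LYP-D3(BJ)/def2-SVP in the gas phase was 15.7 kcal/mol too low. Next comes a 4.0 kcal/mol reaction energy in electronic energy between the minima at the two ends of the path at B3LYP-D3(BJ)/def2-SVP in the gas phase. At this level the step is more uphill than the nearly thermoneutral change that the forecaster expected.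

What distances mark the saddle point? The bond to be broken starts from C9-O2 measuring 1.44 Å at the reactant end of the path. The optimised saddle structure has C9-O2 measuring 2.22 Å at the transition state, and the forecast of 2.05 Å for C9-O2 was 0.17 Å too short. The bond to be made ends the path with C6-O2 measuring 1.45 Å at the product end of the path. The saddle structure has C6-O2 measuring 2.20 Å at the transition state. The forecast of 2.25 Å for C6-O2 was 0.05 Å too long, which counts as a hit. C6-O2 at the transition state, 2.20 Å, and C9-O2, 2.22 Å, are about the same.

Do lengths tell how far each bond has come? For that the bond orders are needed, and bond orders are Wiberg bond orders in the IAO basis and charges are IAO charges. The two bonds to the migrating oxygen stand with C6-O2 with a bond order of 0.31 at the transition state and C9-O2 with a bond order of 0.28. The carbon frame has C6-C8 with a bond order of 1.43 and C9-C8 with a bond order of 1.36.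

Where has the charge gone? The migrating oxygen starts with -0.25 e on O2 at the reactant end of the path and stands at -0.42 e on O2 at the transition state. The receiving carbon has 0.07 e on C6 at the reactant end of the path and 0.17 e on C6 at the transition state. The carbon that gives up the oxygen has 0.40 e on C9 at the reactant end of the path and 0.33 e on C9 at the transition state. The guess that C9 would gain cationic character does not hold in these charges, though C9 stays more positive than C6.

One question remains: how far along the path do these changes stand? C9-O2 has covered 69% of the way to its product bond order, and C6-O2 has covered 33% of the way to its product bond order. C9-O2 is further along than C6-O2 at the transition state, and along the path C9-O2 changes before C6-O2. The two forming and breaking bonds have made 51% of their change in bond order on average at the transition state, with a synchronicity of 0.64 at the transition state. The blind forecast that the transition state would be central holds: the saddle point is central.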